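The forecaster could see the structures, the bonds that change, the level and the medium; it could see no number of the calculation. The reaction as drawn is `CC(=O)C[S:2]C.C=C[CH2:3][Cl:4]>>C=C[CH2:3][S@@+:2](C)CC(C)=O.[Cl-:4]`. The step drawn here, read from left to right, is a bimolecular alkylation of a sulfide by an alkyl halide to a sulfonium salt. Partner A is `C[S:2]CC(C)=O`, which bears S2, and partner B is `C=C[CH2:3][Cl:4]`, which bears C3 and Cl4. In the drawing, S2 carries a methyl group and a methylene group that leads on to a ketone. C3 is a saturated carbon that bears two hydrogens, Cl4 and the vinyl group. S2 has two carbon neighbours in partner A and three in the product, where it bears a formal positive charge. S2-C3 forms and C3-Cl4 breaks in the same step, and Cl4 leaves as chloride.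

The forecaster reasoned that the ketone would reduce the donor ability of the sulfur somewhat and raise the barrier. It reasoned that the vinyl group would lower the barrier through conjugation at the reacting carbon. The forecaster judged chloride to be a reasonable leaving group. The forecaster expected the ketone and allyl effects to roughly offset each other, and it concluded with one figure for the barrier from that balance. The forecaster pictured sulfur as a large, soft nucleophile, and it expected S2-C3 to be long at the transition state. The forecaster judged that C3-Cl4 would be stretched there too. The forecaster assumed that making two ions from neutral partners would cost enthalpy even in the polar medium, and it concluded that the transition state would lie past the midpoint and be late.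

The calculation starts where the structures leave off, with the frontier orbitals of the two separated partners. Partner A offers the HOMO of partner A at -6.5 eV at B3LYP-D3(BJ)/ma-def2-SVP (with p functions on hydrogen), and partner B offers the LUMO of partner B at -1.0 eV at B3LYP-D3(BJ)/ma-def2-SVP (with p functions on hydrogen). The gap from the HOMO of partner A to the LUMO of partner B at B3LYP-D3(BJ)/ma-def2-SVP (with p functions on hydrogen), 5.5 eV, is smaller than the gap from the HOMO of partner B to the LUMO of partner A at B3LYP-D3(BJ)/ma-def2-SVP (with p functions on hydrogen), 6.4 eV.

From the partners the account moves on to the path that joins them to the products. The path has a single stage, and its saddle point has a single imaginary frequency of 265i cm-1. Of the stretching of the two forming and breaking bonds in the imaginary mode, S2-C3 makes up 49%.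

How high is that saddle point? Every energy from here on follows one convention: the level is ωB97M-V/def2-TZVP//B3LYP-D3(BJ)/ma-def2-SVP (with p functions on hydrogen) in a conductor-like polarizable continuum model of acetonitrile and the energies are given in enthalpy, unless something else is named; a barrier is counted from the separated molecules; the geometries were optimised in that medium too. The climb comes out as a barrier of 21.5 kcal/mol in enthalpy above the separated molecules at ωB97M-V/def2-TZVP//B3LYP-D3(BJ)/ma-def2-SVP (with p functions on hydrogen) in a conductor-like polarizable continuum model of acetonitrile. The blind forecast of 24.0 kcal/mol for the barrier in enthalpy above the separated molecules at ωB97M-V/def2-TZVP//B3LYP-D3(BJ)/ma-def2-SVP (with p functions on hydrogen) in a conductor-like polarizable continuum model of acetonitrile came out 2.5 kcal/mol too high. Between the two sides of the step lies a 2.6 kcal/mol reaction energy in enthalpy between the separate, relaxed molecules of the two sides at ωB97M-V/def2-TZVP//B3LYP-D3(BJ)/ma-def2-SVP (with p functions on hydrogen) in a conductor-like polarizable continuum model of acetonitrile.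

The geometry of the saddle point is the next question. The forming bond ends as S2-C3 at 1.85 Å at the product end of the path, and the optimised saddle point has S2-C3 at 2.61 Å at the transition state. The forecast of 2.40 Å for S2-C3 came out 0.21 Å too short. The breaking bond starts from C3-Cl4 at 1.85 Å at the reactant end of the path and reaches C3-Cl4 at 2.50 Å at the transition state. The forecast of 2.32 Å for C3-Cl4 came out 0.18 Å too short.

How far has each bond come, and where has the charge gone? Bond orders are Wiberg bond orders in the IAO basis and charges are IAO charges, at B3LYP-D3(BJ)/ma-def2-SVP (with p functions on hydrogen). S2 shows a charge of 0.05 e on S2 at the reactant end of the path and then a charge of 0.26 e on S2 at the transition state. Cl4 shows a charge of -0.19 e on Cl4 at the reactant end of the path and then a charge of -0.71 e on Cl4 at the transition state. Between the partners, partner A has given up 0.29 e of charge at the transition state, and partner B has taken up 0.29 e of charge at the transition state. The saddle point itself carries an S2-C3 bond order of 0.31 at the transition state and a C3-Cl4 bond order of 0.34. S2-C3 has made 33% of its change in bond order, and C3-Cl4 has made 65% of its change in bond order. C3-Cl4 is further along than S2-C3 at the transition state. On average the two forming and breaking bonds stand at 49% of their change in bond order at the transition state. The blind forecast that the transition state would be late does not hold: the transition state is central.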